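`C[Se@@:2](=[O:1])[C:9](C)(C)[CH2:8]CC(F)F>>C[Se:2][OH:1].C[C:9](C)=[CH:8]CC(F)F`

`CC[CH2:8][C:9](C)(C)[Se@:2](C)=[O:1]>>CC[CH:8]=[C:9](C)C.C[Se:2][OH:1]`

The two reactions drawn here belong to one class: read from left to right, each is a selenoxide syn elimination.

The single change in constitution between the two structures: at the end of the chain, the difluoromethyl member carries a difluoromethyl group where the methyl member carries a methyl group. Everything else is drawn alike, except that Se2, the only stereocentre, is drawn with opposite configurations, which does not affect the barriers. In each reactant, Se2 holds a methyl group, a double bond to O1 and a single bond to C9. C9 carries two methyl groups and is bonded to C8, a methylene carbon whose hydrogen H8 changes partner. Beyond C8 comes one unlabelled methylene carbon, and the changed group hangs on that carbon. The changed group stands on no reacting atom, but on a neighbour of one. In both reactions H8-O1 forms, H8-C8 breaks and C9-Se2 breaks, C8-C9 rises to a double bond, and Se2-O1 drops to a single bond. Each reaction gives two products. One is the same small selenium compound in both, with selenium bonded to its methyl group and to O1, and O1 bonded to the former H8. The other is an alkene: C9 keeps its two methyl groups, and C8 keeps its remaining hydrogen and the chain with the changed group.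

Gaps of 1.0 kcal/mol or less are left uncalled; every barrier below is an electronic energy in the gas phase; the geometries come from B3LYP-D3(BJ)/def2-SVP for both levels; a barrier means, for both members, the height above the reactant at its lowest located minimum.

The difluoromethyl member comes to a barrier of 17.1 kcal/mol at B3LYP-D3(BJ)/def2-SVP, the methyl member to one of 17.0 kcal/mol: the two lie 0.1 kcal/mol apart, too close to call.

The barriers at B3LYP-D3(BJ)/def2-TZVP are 18.0 kcal/mol for the difluoromethyl member and 19.1 kcal/mol for the methyl member; the difluoromethyl member's is the lower by 1.1 kcal/mol.

With the change of level the difluoromethyl member's barrier moves by +0.9 kcal/mol and the methyl member's by +2.1 kcal/mol: the gap (the methyl member's barrier less the difluoromethyl member's) goes from -0.1 kcal/mol to +1.1 kcal/mol and so moves by 1.2 kcal/mol.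

Across 76 counted pairs of 74 reactions in this class, by size, the median move is 2.5 kcal/mol for a barrier and 0.6 kcal/mol for a gap, and eight gaps of ten move by 1.2 kcal/mol or less; the order that is called at B3LYP-D3(BJ)/def2-SVP, in 50 pairs, stands at B3LYP-D3(BJ)/def2-TZVP in 37, is turned round in none and is too close to call in 13; this pair is among those counted.

As for a further pair of this class, the gap at B3LYP-D3(BJ)/def2-TZVP is estimated as the gap at B3LYP-D3(BJ)/def2-SVP, plus or minus 1.2 kcal/mol in eight cases of ten; a barrier by itself moves by 2.5 kcal/mol in the median, at least twice as far as a gap (0.6 kcal/mol); how true either level is lies outside these numbers.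

Worked on this pair: a move of 1.2 kcal/mol, within the allowance of 1.2 kcal/mol; the order of the two is too close to call at B3LYP-D3(BJ)/def2-SVP and called at B3LYP-D3(BJ)/def2-TZVP, with the difluoromethyl member the lower.

How often such an estimate holds was counted on some computed cases of the class; for further cases it may hold less often.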